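How far along its path does the saddle point of this step lie, and where does that place the step among the steps of its class?

Read off the reaction as drawn, `C[Si](C)(C)Cc1ccc(-[c:1]2[n:5][s:4][c:8](=O)[o:7]2)o1>>C[Si](C)(C)Cc1ccc([C:1]#[N+:5][S-:4])o1.O=[C:8]=[O:7]`, the groups at the reacting atoms are these. C1 carries a furan ring, joined through the ring carbon next to the furan oxygen. The other carbon next to that oxygen carries a methylene group, and the methylene group carries a trimethylsilyl group. C8 carries a carbonyl oxygen outside the ring, an atom with no label. N5, S4 and O7 carry no group at all: each is bonded to its two neighbours in the ring and to nothing else. No hydrogen sits on any of these five atoms.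

As drawn, from left to right, this step is a loss of carbon dioxide from a 1,3,4-oxathiazol-2-one to a nitrile sulfide.

The reactant `C[Si](C)(C)Cc1ccc(-[c:1]2[n:5][s:4][c:8](=O)[o:7]2)o1` is one molecule with two five-membered rings, the furan and the ring of C1, N5, S4, C8 and O7, linked by a single bond. Two bonds break, C1-O7 and S4-C8, and both lie in the ring of labelled atoms. No bond forms between atoms that were apart in the reactant. The two breaking bonds cut that ring into two pieces. One piece is C8 with O7 and the carbonyl oxygen, which leaves as carbon dioxide, `O=[C:8]=[O:7]`. In it C8 has a double bond to each oxygen, and C8-O7 is drawn as a double bond. The other piece is C1, N5 and S4, which stays on the furan as the open chain of `C[Si](C)(C)Cc1ccc([C:1]#[N+:5][S-:4])o1`. In that product C1-N5 is drawn as a triple bond, N5 has a formal positive charge and S4 a formal negative charge. The link between nitrogen and sulfur is present on both sides of the arrow. The furan, the methylene group and the trimethylsilyl group are drawn alike on both sides as well.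

At B3LYP-D3(BJ)/def2-SVP in the gas phase: electronic energies, counted from the minimum at the reactant end of the path; a bond's progress is the share made of its change in Wiberg bond order between the path's two ends. The barrier comes to 31.9 kcal/mol, the reaction energy to +7.2 kcal/mol. The saddle point has C1-O7 at 2.04 Å (bond order 0.27) and S4-C8 at 2.10 Å (bond order 0.60). On the mean the two breaking bonds have come 58% of their way at the saddle point; the 44 steps of its class computed alike show a median of 62%, eight of ten between 61% and 63%: this step lies under the lower end of that span. Up to a reaction energy of +8.6 kcal/mol, their median, these steps make up the less uphill half, with saddle points at a median of 62%; the other half at 62%: within a point of each other: in this class the two halves do not part; this step is of the less uphill half. The 87 classes computed alike, cut in three by their median reaction energies: in the most downhill third (-107.9 kcal/mol to -31.5 kcal/mol) the classes' saddle points lie at a median of 27%, in the middle third at 39%, in the third at the uphill end (-9.5 kcal/mol to +39.7 kcal/mol) at 51%; this step's class, at +8.6 kcal/mol, is of the last third; for related steps textbooks know this direction, the more downhill the earlier the saddle point, as the Hammond postulate. Of every 100 steps of this step's class 100 have the bond in C1-O7's place further along at the saddle point, 0 the one in S4-C8's place, and in 0 the two are level or no call can be made; in this step C1-O7 is the further along. A next step of this step's class has one point to allow for around the class's median: eight of ten or more of its steps keep within that. On the same geometries the more reliable ωB97M-V/def2-TZVP gives this step a barrier of 38.8 kcal/mol and a reaction energy of +16.9 kcal/mol. At ωB97M-V/def2-TZVP the median reaction energy for this step's class would be about +18 kcal/mol in place of +8.6 kcal/mol.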